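What separates the two computed barriers of this step, and what allowance belongs on a next step of its kind?

Start with what sits at the reacting atoms in the drawing: `[CH:9]#[CH:2].C[B:4](Cl)[Cl:8]>>C[B:4](Cl)/[CH:9]=[CH:2]\[Cl:8]`. As drawn, from left to right, this step is a haloboration of an alkyne, boron and the halogen adding to one side over four centres. One partner, `[CH:9]#[CH:2]`, is ethyne, the smallest alkyne: C9 and C2 are joined by a triple bond, and each carbon bears one hydrogen and nothing else. The other partner, `C[B:4](Cl)[Cl:8]`, has a boron atom, B4, with three bonds: one to a methyl group and one to each of two chlorine atoms, of which Cl8 is the one that reacts. The new bonds are C9-B4 and C2-Cl8, and B4-Cl8 breaks. The chlorine Cl8 thus passes from boron to carbon. The product, `C[B:4](Cl)/[CH:9]=[CH:2]\[Cl:8]`, has a double bond between C9 and C2, with B4 and one hydrogen on C9, Cl8 and one hydrogen on C2, and B4 and Cl8 on the same side.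

The geometries come from B3LYP-D3(BJ)/def2-SVP; the barriers, electronic energies in the gas phase, count from the separated molecules. 16.7 kcal/mol at B3LYP-D3(BJ)/def2-SVP, 19.6 kcal/mol at B3LYP-D3(BJ)/def2-TZVP: this step's barrier moves by +2.9 kcal/mol between the two. Computed alike, 87 steps of its class show a median move of +4.1 kcal/mol; eight of ten moves range from +2.8 kcal/mol to +5.2 kcal/mol: this step lies inside that span. For a next step of this class computed alike: add the class's median to the barrier at B3LYP-D3(BJ)/def2-SVP and allow for 1.3 kcal/mol: in eight of ten or more of these steps the sum lay that near the barrier at B3LYP-D3(BJ)/def2-TZVP. This step's own barriers, 16.7 kcal/mol at B3LYP-D3(BJ)/def2-SVP and 19.6 kcal/mol at B3LYP-D3(BJ)/def2-TZVP, differ by 2.9 kcal/mol; the median puts the sum at 20.8 kcal/mol, a distance of 1.2 kcal/mol: within the allowance. This step belongs to the 87 steps counted.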